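Take a look at the two reactions in front of you: `Cl[C:9]([CH:6]=[CH2:5])=[CH2:7].COC(=O)[CH:2]=[CH2:3]>>COC(=O)[C@H:2]1[CH2:7][C:9](Cl)=[CH:6][CH2:5][CH2:3]1` and `Cl[C:9]([CH:6]=[CH2:5])=[CH2:7].CN(C)C(=O)[CH:2]=[CH2:3]>>CN(C)C(=O)[C@H:2]1[CH2:7][C:9](Cl)=[CH:6][CH2:5][CH2:3]1`. What sits on the reacting atoms? The diene `[CH2:5]=[CH:6][C:9](=[CH2:7])Cl` is common to both, with a chlorine on C9, an inner atom of its four-carbon chain, and with C5 and C7 as its two methylene ends. Its partner is `[CH2:3]=[CH:2]C(=O)OC` in the methoxycarbonyl member and `[CH2:3]=[CH:2]C(=O)N(C)C` in the dimethylcarbamoyl member. In each partner, C3 is a methylene end and C2 carries the group that varies.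

Where exactly does the change sit? Right on C2, an atom that gains a bond. Both groups join C2 through a carbonyl carbon, and the methoxy oxygen of one stands in the place of the dimethylamino nitrogen of the other. Two bonds form, C7-C2 and C5-C3, and they close a ring of six atoms. C3-C2, C5-C6 and C9-C7 each drop to a single bond, and C6-C9 rises to a double bond.

So what is open? How high is the barrier in each member, and what does the transition state look like in each? For the energies, note that what follows is electronic energy at ωB97M-V/def2-TZVP on geometries from B3LYP-D3(BJ)/def2-SVP in the gas phase wherever nothing else is named, with each barrier counted from the separated molecules. Now the barrier: going from the dimethylcarbamoyl member to the methoxycarbonyl member raises the barrier in electronic energy above the separated molecules at ωB97M-V/def2-TZVP//B3LYP-D3(BJ)/def2-SVP in the gas phase by 1.5 kcal/mol, from 15.7 kcal/mol to 17.2 kcal/mol.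

Next, look inside the transition states. For each member the reacting atoms form a ring of six atoms, exo and with the carbonyl group on C2 s-cis to the C3-C2 double bond. Begin at C2, where the group sits: how far has C7-C2 come? Then go to the other end of the partner: how far has C5-C3 come? How evenly do the two bonds change, and what charge sits on C2, C3, C5 and C7? You need the measures for this: charges are IAO charges and bond orders are Wiberg bond orders in the IAO basis, at B3LYP-D3(BJ)/def2-SVP. For the position of the saddle point, the transition state is early in both members. Set the two members side by side, and the two members are about the same in the mean share of their change in bond order that the two forming bonds have made, the charge on C5, the charge on C7, the charge on C3, the charge on C2 and the synchronicity, all at the transition state.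

And where does the step end? Both members arrive at a chlorinated six-membered ring carrying their group on C2. For this end point, the reaction energy in electronic energy between the separate, relaxed molecules of the two sides at ωB97M-V/def2-TZVP//B3LYP-D3(BJ)/def2-SVP in the gas phase for the dimethylcarbamoyl member, -49.0 kcal/mol, and that for the methoxycarbonyl member, -48.0 kcal/mol, are about the same.

One look remains, at the barrier from the geometry calculation itself: the barrier in electronic energy above the separated molecules at B3LYP-D3(BJ)/def2-SVP in the gas phase for the methoxycarbonyl member, 10.9 kcal/mol, is higher than that for the dimethylcarbamoyl member, 9.4 kcal/mol.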